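The step is drawn as `CS(=O)(=O)/[CH:4]=[CH:5]/[CH:8]=[CH2:2].Clc1ccccc1[CH:9]=[O:7]>>CS(=O)(=O)[C@H:4]1[CH:5]=[CH:8][CH2:2][O:7][C@H:9]1c1ccccc1Cl`. A methylsulfonyl group sits on C4, one end of the four-carbon chain, and the other end, C2, is a bare methylene. On the second molecule, C9 is the aldehyde carbon and carries a phenyl ring with a chlorine next to the point of attachment, while O7 is the carbonyl oxygen.

The step drawn here, read from left to right, is a hetero-Diels-Alder reaction of a diene with a heterodienophile. The drawing asks for two new bonds, C4-C9 and C2-O7, which close a six-membered ring holding one oxygen. C5-C8 rises to a double bond. C4-C5, C8-C2 and C9-O7 each drop to a single bond. At the endo transition state the reacting atoms form a ring of six.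

How high should the climb be? The forecaster judged the electronic match poor for this pairing. It reasoned that the methylsulfonyl group drew electron density out of the diene and that the carbonyl was itself an electron-poor partner. The forecaster concluded that neither fragment supplied the donor orbital a fast cycloaddition wanted. It thought the carbonyl oxygen a weak nucleophilic terminus. The barrier should then stand well above that of an ordinary carbon-only cycloaddition, with no acid present to activate the carbonyl.

For the reaction energy, the exchange of two pi bonds for two sigma bonds was expected to be favourable. The forecaster argued that conjugation of the diene with the sulfonyl group would be lost and that conjugation of the carbonyl with the aryl ring would go as well. It reasoned that a carbon-oxygen double bond was a strong bond to sacrifice. It concluded that the step would be moderately exothermic, less so than its all-carbon counterparts.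

Throughout what follows, energies are given in electronic energy at ωB97M-V/def2-TZVP//B3LYP-D3(BJ)/def2-SVP in the gas phase and a barrier is counted from the separated molecules, unless something else is named. The calculation gives a 24.1 kcal/mol barrier above the separated molecules, in electronic energy at ωB97M-V/def2-TZVP//B3LYP-D3(BJ)/def2-SVP in the gas phase. On the climb itself, the blind forecast of 33.0 kcal/mol for the barrier in electronic energy above the separated molecules at ωB97M-V/def2-TZVP//B3LYP-D3(BJ)/def2-SVP in the gas phase turned out 8.9 kcal/mol too high.

The separated molecules are one possible zero; the complex that the two partners form is another. That second zero gives a 30.6 kcal/mol barrier above the complex of the two partners, in electronic energy at ωB97M-V/def2-TZVP//B3LYP-D3(BJ)/def2-SVP in the gas phase. The gap between the two zeros can also be read at the level used for the geometries. Counted from the complex of the two partners the barrier in electronic energy at B3LYP-D3(BJ)/def2-SVP in the gas phase is 10.8 kcal/mol higher than counted from the separated molecules. One caution: in a basis of this size each partner borrows the other's basis functions once the two are close, which lowers the complex and the transition state by a few kcal/mol against the separated molecules (basis-set superposition).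

The level of theory is the next thing to vary, with the geometries held fixed. On the geometries optimised at B3LYP-D3(BJ)/def2-SVP, the saddle point's and those of the minima on both sides, the barrier in electronic energy above the separated molecules in the gas phase comes to 16.6 kcal/mol at B3LYP-D3(BJ)/def2-SVP, 32.7 kcal/mol at B3LYP/6-31G(d), 21.3 kcal/mol at M06-2X/6-311+G(d,p), 25.3 kcal/mol at ωB97X-D/6-311+G(d,p) and 24.1 kcal/mol at ωB97M-V/def2-TZVP. Taken one at a time, going from B3LYP-D3(BJ)/def2-SVP to B3LYP/6-31G(d)//B3LYP-D3(BJ)/def2-SVP, in electronic energy in the gas phase, raises the barrier, counted from the separated molecules, by 16.1 kcal/mol. Next, going from B3LYP-D3(BJ)/def2-SVP to M06-2X/6-311+G(d,p)//B3LYP-D3(BJ)/def2-SVP, in electronic energy in the gas phase, raises the barrier, counted from the separated molecules, by 4.7 kcal/mol. Finally, going from B3LYP-D3(BJ)/def2-SVP to ωB97X-D/6-311+G(d,p)//B3LYP-D3(BJ)/def2-SVP, in electronic energy in the gas phase, raises the barrier, counted from the separated molecules, by 8.7 kcal/mol.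

The step closes with a -14.7 kcal/mol reaction energy between the minima at the two ends of the path, in electronic energy at ωB97M-V/def2-TZVP//B3LYP-D3(BJ)/def2-SVP in the gas phase. Beside it stands a -11.8 kcal/mol reaction energy between the minima at the two ends of the path, in electronic energy at B3LYP-D3(BJ)/def2-SVP in the gas phase. The step also has a -26.8 kcal/mol reaction energy between the separate, relaxed molecules of the two sides, in electronic energy at ωB97M-V/def2-TZVP//B3LYP-D3(BJ)/def2-SVP in the gas phase. The blind forecast of -13.0 kcal/mol for the reaction energy in electronic energy between the separate, relaxed molecules of the two sides at ωB97M-V/def2-TZVP//B3LYP-D3(BJ)/def2-SVP in the gas phase turned out 13.8 kcal/mol too high.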